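The forecaster's first thought, on seeing the structures, was of what they alone could tell. The step stands on the page as `C=CC[N:3]=[N+:8]=[N-:5].c1coc([C:6]#[CH:4])c1>>C=CC[n:3]1[n:8][n:5][c:6](-c2ccco2)[cH:4]1`. The step drawn here, read from left to right, is a 1,3-dipolar cycloaddition of an azide to an alkyne. Partner A is `C=CC[N:3]=[N+:8]=[N-:5]`, which bears N3, N5 and N8, and partner B is `[CH:4]#[C:6]c1ccco1`, which bears C4 and C6.

Before any number, the drawing has to be read with care. N3 carries the allyl group, N5 is the terminal nitrogen of the chain of three, and N8 stands between them. C4 is the alkyne carbon that bears hydrogen, and C6 is the alkyne carbon joined to the furan ring. The new bonds N3-C4 and N5-C6 form, and a ring of five atoms closes.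

What would have to happen for the atoms to get there? The forecaster reasoned that partner A must bend and that partner B must distort toward the bent geometry of the ring. It thought that these demands would fix the height of the barrier. How long should the two bonds be at the transition state? The forecaster expected N3-C4 to be the shorter one, because the orbital lobe of the alkyne should be largest at the terminal carbon C4. It reasoned that conjugation into the furan ring should diminish the coefficient at C6, and that N5-C6 should therefore stay the longer one. What should the transition state look like? The forecaster concluded that both bonds would still be long there and that the new ring would be unformed. It judged that an exothermic step should reach its transition state early.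

Each of these claims needs its own test, and the geometry comes first. Only the calculation can say where the atoms stand. Its saddle point has N3-C4 at 2.15 Å at the transition state. The forecast of 2.20 Å for N3-C4 turned out 0.05 Å too long, which counts as a hit. At the terminal nitrogen, the optimised structure has N5-C6 at 2.28 Å. The forecast of 2.30 Å for N5-C6 turned out 0.02 Å too long, which counts as a hit. Set side by side, N5-C6 at the transition state, 2.28 Å, is longer than N3-C4, 2.15 Å.

Cost is the next thing to pin down, and a convention has to come with it: energies are given in electronic energy at ωB97M-V/def2-TZVP//B3LYP-D3(BJ)/def2-SVP in the gas phase and a barrier is counted from the separated molecules, unless something else is named. What does it take to bring each partner into its shape at the saddle point? The electronic distortion energy of partner A at B3LYP-D3(BJ)/def2-SVP in the gas phase, 16.4 kcal/mol, is larger than that of partner B, 8.5 kcal/mol. Against this cost stands an electronic interaction energy of -12.9 kcal/mol between the two distorted partners at the transition state at B3LYP-D3(BJ)/def2-SVP in the gas phase. What comes out for the climb itself? A first figure is a 12.1 kcal/mol barrier at B3LYP-D3(BJ)/def2-SVP in the gas phase, in electronic energy, above the separated molecules. The figure to judge by is a 17.9 kcal/mol barrier at ωB97M-V/def2-TZVP//B3LYP-D3(BJ)/def2-SVP in the gas phase, in electronic energy, above the separated molecules. The blind forecast of 22.0 kcal/mol for the barrier in electronic energy above the separated molecules at ωB97M-V/def2-TZVP//B3LYP-D3(BJ)/def2-SVP in the gas phase turned out 4.1 kcal/mol too high. How do the two ends of the step compare? Between them lies a reaction energy of -77.0 kcal/mol at ωB97M-V/def2-TZVP//B3LYP-D3(BJ)/def2-SVP in the gas phase, in electronic energy, between the separate, relaxed molecules of the two sides.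

The frontier orbitals of each partner are the next thing to check. Partner A has the HOMO of partner A at -7.1 eV at B3LYP-D3(BJ)/def2-SVP and the LUMO of partner A at -0.8 eV at B3LYP-D3(BJ)/def2-SVP. Partner B has the HOMO of partner B at -6.2 eV at B3LYP-D3(BJ)/def2-SVP and the LUMO of partner B at -0.9 eV at B3LYP-D3(BJ)/def2-SVP. The gap from the HOMO of partner B to the LUMO of partner A at B3LYP-D3(BJ)/def2-SVP, 5.4 eV, is smaller than the gap from the HOMO of partner A to the LUMO of partner B at B3LYP-D3(BJ)/def2-SVP, 6.3 eV. Does charge move between the partners at the saddle point? The charges are IAO charges and the bond orders are of Wiberg's kind, in the IAO basis, at B3LYP-D3(BJ)/def2-SVP. Partner A has given up 0.04 e of charge at the transition state, and partner B has taken up 0.04 e of charge at the transition state.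

One question remains: what shape has the path, and how far have the bonds come on it? The path has a single stage. At the saddle point the calculation finds N3-C4 with a bond order of 0.29 at the transition state and N5-C6 with a bond order of 0.26. Inside partner A stand N3-N8 with a bond order of 1.46 and N8-N5 with a bond order of 2.15, and inside partner B stands C4-C6 with a bond order of 2.45. For scale, the finished bonds have N3-C4 at 1.36 Å at the product end of the path and N5-C6 at 1.37 Å. N3-C4 stands at 23% of its change in bond order at the transition state, and N5-C6 stands at 20% of its change in bond order. N3-C4 and N5-C6 are about equally far along at the transition state, with a synchronicity of 0.93 at the transition state. The two forming bonds have made 21% of their change in bond order on average at the transition state. The blind forecast that the transition state would be early holds: this is an early transition state.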